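Look at the reaction as drawn, `C[C@]1(C=O)C[C@:1]2(C)[N:6]=[N:4][C@H:9]1[N:2]=[N:8]2>>C[C@]1(C=O)C[C:1](C)=[N:6][N:4]=[CH:9]1.[N:2]#[N:8]`, and begin with the groups on the reacting atoms. C1 carries a methyl group and has a methylene carbon as its neighbour, with no hydrogen of its own. C9 carries a hydrogen and stands next to the quaternary carbon that bears the second methyl group and the aldehyde group. What joins these two bridgeheads? Three bridges of two atoms each: the methylene and quaternary carbons, the pair N6 and N4, and the pair N2 and N8, each nitrogen pair drawn with a double bond. Trace any two of the bridges around and you count a ring of six atoms. Each bridgehead holds one nitrogen from each pair: C1 holds N6 and N8, C9 holds N4 and N2.

Now compare the two sides of the arrow. C1-N8 breaks and N2-C9 breaks. The pair N2 and N8 leaves as dinitrogen. C1-N6 rises to a double bond, C9-N4 rises to a double bond, N2-N8 rises to a triple bond, and N4-N6 drops to a single bond. No bond of the carbon bridge stands among those that change. What stays behind is a six-membered ring with two carbon-nitrogen double bonds, and the aldehyde group and both methyl groups are still in place.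

The step drawn here, read from left to right, is a retro-Diels-Alder loss of dinitrogen from the bicyclic adduct of an azine and an alkene.

What would you say from the structures alone? The forecaster reasoned that the loss of dinitrogen and the conjugation gained in the ring should release a lot of energy. It concluded that the transition state should come early. The forecaster guessed a barrier from that release and from the stability of dinitrogen. The forecaster thought the two bridgeheads should differ. The forecaster reasoned that electron deficiency or radical character should sit well on C1 because of its methyl group and its neighbour N6. It expected C1-N8 to stretch first and N2-C9 to give way only behind the barrier. The forecaster pictured one transition state with two phases of bond cleavage, and it thought of this as a path in two stages.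

Keep three questions in mind as you walk the path. How high is the barrier, where does the transition state lie, and do the two bonds go in turn or at once?

Energies are given in electronic energy at B3LYP-D3(BJ)/def2-SVP in the gas phase, unless something else is named, and a barrier is counted from the minimum at the reactant end of the path. Also, bond orders are Wiberg bond orders in the IAO basis and charges are IAO charges.

Put your eye on the two bonds that break, C1-N8 and N2-C9. 4% into the stretch of the path in which the bonds change, the electronic energy at B3LYP-D3(BJ)/def2-SVP in the gas phase stands at 2.5 kcal/mol above the minimum at the reactant end of the path; C1-N8 is 1.57 Å long (bond order 0.87), N2-C9 is 1.55 Å long (0.89).

How high is the top of the climb? The calculation finds a barrier of 9.4 kcal/mol in electronic energy above the minimum at the reactant end of the path at B3LYP-D3(BJ)/def2-SVP in the gas phase. Beside it stands a barrier of 12.3 kcal/mol in electronic energy above the minimum at the reactant end of the path at ωB97M-V/def2-TZVP//B3LYP-D3(BJ)/def2-SVP in the gas phase. The blind forecast of 18.0 kcal/mol for the barrier in electronic energy above the minimum at the reactant end of the path at B3LYP-D3(BJ)/def2-SVP in the gas phase came out 8.6 kcal/mol too high.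

Where on the path does that top lie? The transition state comes at 29% of the stretch of the path in which the bonds change. How far have the two bonds come there? C1-N8 and N2-C9 are about equally far along at the transition state. On the position of the saddle point, the blind forecast that the transition state would be early does not hold: judged by how far the bond changes have come, the transition state is central.

Now take the sequence of the two cleavages, and for each bond ask where its change is at the midway mark. C1-N8 reaches half of its change at 34% of the stretch of the path in which the bonds change, and N2-C9 reaches half of its change at 35% of that stretch. The blind forecast that C1-N8 would change before N2-C9 along the path does not hold: along the path C1-N8 and N2-C9 change together. As for the shape of the whole path, the forecast that the path would run in two stages does not hold: along the path the bonds change in one stage.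

Now look at the same two bonds on the other side of the transition state, where the nitrogen pair is leaving the ring. 98% into the stretch of the path in which the bonds change, the electronic energy at B3LYP-D3(BJ)/def2-SVP in the gas phase stands at 19.9 kcal/mol below the minimum at the reactant end of the path; C1-N8 is 2.46 Å long (bond order 0.05), N2-C9 is 2.46 Å long (0.06). At 98% of that stretch the path is not yet at its end: the energy there lies 15.1 kcal/mol above the minimum at the product end of the path. The step comes out with a -35.0 kcal/mol reaction energy in electronic energy between the minima at the two ends of the path at B3LYP-D3(BJ)/def2-SVP in the gas phase.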